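On seeing the structures, the forecaster thought of two familiar events folded into one. The reactants are the amide `C=[CH:5][CH:6](C)[C:7](N)=[O:1]` and water, `[OH2:9]`; the product is the single molecule `C=[CH:5][C:7](N)([OH:1])[CH:6](C)[OH:9]`. Read off the drawings, the vinyl carbon C5 sits on C6 in the reactant and on C7 in the product. That means C6-C5 breaks and C7-C5 forms. The water oxygen takes the vacated place, which means that C6-O9 forms. The hydrogen H9 changes its oxygen: O9-H9 breaks and O1-H9 forms. The reacting atoms make up a ring of six at the transition state.

The forecaster reasoned that a neutral water molecule would be a poor attacking partner. It reasoned that the amino group should feed its lone pair into C7, and that this carbon would then accept a new bond reluctantly. The forecaster thought the vinyl group could give the shifting carbon some help through its pi system. It expected that lining up a hydrogen hand-over, a new carbon-oxygen bond and a shifting carbon-carbon bond in one ring would be costly and would sacrifice conjugation. The forecaster concluded that the barrier should stand above that of a plain addition of water to a carbonyl group. For the hydrogen, the forecaster pictured H9 near the middle between the two oxygens. It expected the bond to O9 to be stretched beyond a normal hydroxyl bond. It expected the bond to O1 to be somewhat longer again, since the forecaster thought O1 would become strongly basic only as the carbon shift develops. The forecaster judged the heavy-atom changes and the hydrogen motion to be about equally advanced, so it expected a central transition state.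

The energies are electronic energies at B3LYP-D3/TZVP in the gas phase, each side as the set optimised it, each molecule on its own: the energies and the saddle point come from the RGD1 data set, which assigned the saddle point to this reaction with a trained classifier and reports no path followed from it at a DFT level. Ours are the bond orders (Wiberg, IAO basis) and the IAO charges, at B3LYP-D3(BJ)/def2-SVP on the set's geometries.

The hydrogen is the place to begin. The optimised saddle point has O9-H9 at 1.04 Å at the transition state, and the forecast of 1.18 Å for O9-H9 was 0.14 Å too long, which counts as a hit. Toward the carbonyl oxygen the same structure shows O1-H9 at 1.54 Å. The forecast of 1.22 Å for O1-H9 was 0.32 Å too short. The bond orders put the two in one line: O9-H9 has made 26% of its change in bond order, and O1-H9 has made 26% of its change in bond order.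

Next the carbon skeleton, where the calculation finds C7-C5 at 1.60 Å and C6-C5 at 2.12 Å. On the vinyl shift, C7-C5 has made 78% of its change in bond order, and C6-C5 has made 75% of its change in bond order. For the incoming oxygen, C6-O9 has made 23% of its change in bond order. Against the forecaster's guess of about equal progress, the vinyl shift is well ahead of the hydrogen motion, though C6-O9 is not. Over all five, the several forming and breaking bonds have made 46% of their change in bond order on average. As to where the saddle point stands between the two sides, the blind forecast that the transition state would be central holds: this is a central transition state.

Now the energies. The step comes with a reaction energy of 13.4 kcal/mol. The way back has a reverse barrier above the product that comes to 61.2 kcal/mol. In the forward direction the computed result is a barrier of 74.5 kcal/mol above the separate reactants; the blind forecast of 60.0 kcal/mol for the barrier was 14.5 kcal/mol too low.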